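`C[C:7]#[N+:5][CH2-:2].N#CC[CH:4]=[CH2:6]>>C[C:7]1=[N:5][CH2:2][CH2:6][C@@H:4]1CC#N`

`C[C:7]#[N+:5][CH2-:2].COC(=O)[CH:4]=[CH2:6]>>COC(=O)[C@@H:4]1[C:7](C)=[N:5][CH2:2][CH2:6]1`

The two reactions shown share their class: either one, taken from left to right as drawn, is a 1,3-dipolar cycloaddition of a nitrile ylide to an alkene.

The nitrile ylide on the left-hand side is one and the same molecule in both reactions, `[CH2-:2][N+:5]#[C:7]C`, and in each it meets a terminal alkene with its double bond between C4 and C6. The cyanomethyl member takes `[CH2:6]=[CH:4]CC#N` as its alkene, the methoxycarbonyl member `[CH2:6]=[CH:4]C(=O)OC`. On the right-hand side of each stands one molecule, `C[C:7]1=[N:5][CH2:2][CH2:6][C@@H:4]1CC#N` for the cyanomethyl member and `COC(=O)[C@H:4]1[CH2:6][CH2:2][N:5]=[C:7]1C` for the methoxycarbonyl member, with a five-membered ring made of C7, N5, C2, C6 and C4. The right-hand side has two new bonds, C7-C4 and C2-C6. C4-C6 drops to a single bond. The carbon-nitrogen triple bond of the ylide is a double bond in the ring, and the formal charges on N5 and C2 are gone. The one group that is changed stands directly on C4, an atom whose bonds change, on both sides of the arrow: a cyanomethyl group in the cyanomethyl member, a methoxycarbonyl group in the methoxycarbonyl member. On the left-hand side C4 is an alkene carbon; on the right-hand side it is the ring carbon between C7 and C6.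

Neither the kind of energy nor the level changes: each number is an electronic reaction energy at B3LYP-D3(BJ)/def2-SVP; one definition serves both members: right-hand side less left-hand side, taken between the separate, relaxed molecules of the two sides; the same structures, those optimised in the gas phase, are used in both media; two reaction energies within 1.0 kcal/mol of each other are too close to call; otherwise the more negative one is named as the lower. In the gas phase the cyanomethyl member shows a reaction energy of -72.1 kcal/mol, the methoxycarbonyl member one of -71.7 kcal/mol; the two differ by 0.4 kcal/mol: too close to call. The cyanomethyl member's reaction energy in a conductor-like polarizable continuum model of acetonitrile amounts to -72.7 kcal/mol, the methoxycarbonyl member's to -71.4 kcal/mol; the two differ by 1.3 kcal/mol, with the cyanomethyl member the lower. The difference, the methoxycarbonyl member's reaction energy less the cyanomethyl member's, is what a formal exchange would cost or give: the methoxycarbonyl member's reaction forwards together with the cyanomethyl member's backwards. As the medium changes, the cyanomethyl member's reaction energy shifts by -0.6 kcal/mol, the methoxycarbonyl member's by +0.3 kcal/mol; that takes the difference from +0.4 kcal/mol to +1.3 kcal/mol: a change of 0.9 kcal/mol. The count for this class covers 328 pairs built from 315 reactions: a pair's difference changes by a median of 0.4 kcal/mol, against 0.5 kcal/mol for a reaction energy alone, both as sizes; in eight pairs out of ten the change is 0.7 kcal/mol or less; a lower member can be named in the gas phase in 225 pairs: in the conductor-like model of acetonitrile the same member is lower in 216, the other in none, and the call is too close in 9; the pairs counted for the class include this pair. If a pair is a new one of this class, the difference in the gas phase is kept as the estimate in the conductor-like model of acetonitrile, with 0.7 kcal/mol either way covering eight cases out of ten; the lower member stays the lower in 216 of 225 pairs that can be ranked; one reaction energy alone shifts by 0.5 kcal/mol in the median, more than the 0.4 kcal/mol of a difference but short of double; the accuracy of the continuum model is not what these counts test. This pair: a change of 0.9 kcal/mol in the difference, outside the 0.7 kcal/mol that covers eight pairs in ten; no ranking can be given in the gas phase; in the conductor-like model of acetonitrile the cyanomethyl member is the lower.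

How often such an estimate holds was counted on some computed cases of the class; for further cases it may hold less often.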